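A blind forecaster could see the structures, the bonds that change, the level and the medium, but it could see no number of the calculation. The step as drawn is `CC(C)C[C:9]1=[C:7](C)[N:1](C)[C:6](=[O:3])[C:2]1=O>>CC(C)C[C:9](/[C:7](C)=[N:1]/C)=[C:2]=O.[C-:6]#[O+:3]`. The step drawn here, read from left to right, is a loss of carbon monoxide from a pyrrole-2,3-dione to an imidoylketene. The reactant has a ring of N1, C7, C9, C2 and C6, with a methyl group on N1, a methyl group on C7 and an isobutyl group on C9. C2 and C6 each carry a carbonyl oxygen, and O3 is the one on C6. Two bonds break, N1-C6 and C6-C2, and C6 leaves with O3 as carbon monoxide. In the chain left behind, N1-C7 rises to a double bond, C9-C7 drops to a single bond and C2-C9 rises to a double bond, so C2 ends as the ketene carbon; in the departing unit, C6-O3 rises to a triple bond.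

The forecaster reasoned that a bond between two carbonyl carbons should be weak. It expected C6-C2 to be strongly stretched at the transition state. N1-C6 was thought to be an amide bond reinforced by the nitrogen lone pair. The forecaster expected it to be stretched only moderately at the transition state. The forecaster argued that the nitrogen could redirect its lone pair toward C7 only once C2 had begun to take up ketene character. The forecaster judged that losing the amide conjugation should be costly. It expected the ketene and imine ends to recover only part of that cost. It guessed a barrier from this balance. The forecaster pictured one bond as largely broken at the transition state. It pictured the ring as opened toward the chain. It concluded that the transition state should be late.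

The path has a single stage, and the saddle point has a single imaginary frequency of 215i cm-1. Of the stretching of the two breaking bonds in the imaginary mode, N1-C6 makes up 41%. Along the bond from the ring nitrogen to the departing carbon, the optimised structures have N1-C6 at 1.39 Å at the reactant end of the path and N1-C6 at 2.10 Å at the transition state. The forecast of 1.75 Å for N1-C6 came out 0.35 Å too short. The bond between the two carbonyl carbons has C6-C2 at 1.57 Å at the reactant end of the path and C6-C2 at 2.35 Å at the transition state. The forecast of 2.15 Å for C6-C2 came out 0.20 Å too short.

Electron distribution comes next. The charges are IAO charges and the bond orders are of Wiberg's kind, in the IAO basis, at B3LYP-D3(BJ)/def2-SVP. Around the departing carbon, the calculation has a bond order of 0.31 for N1-C6 at the transition state and a bond order of 0.20 for C6-C2. The atoms of the emerging chain show a bond order of 1.69 for N1-C7, a bond order of 1.50 for C2-C9 and a bond order of 1.13 for C9-C7. The departing unit itself has a bond order of 2.32 for C6-O3. The departing carbon carries a charge of 0.37 e on C6 at the reactant end of the path and a charge of 0.16 e on C6 at the transition state. Its ring neighbour carries a charge of 0.30 e on C2 at the reactant end of the path and a charge of 0.44 e on C2 at the transition state. N1-C6 has made 74% of its change in bond order, and C6-C2 has made 78% of its change in bond order. The two breaking bonds have made 76% of their change in bond order on average. As to the place of the saddle point on the path, the blind forecast that the transition state would be late holds: the transition state is late.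

The energies remain. What follows is free energy (low modes after Grimme, 1 atm) at M06-2X/def2-TZVP on geometries from B3LYP-D3(BJ)/def2-SVP in the gas phase wherever nothing else is named, with each barrier counted from the reactant at its lowest located minimum. Between the two ends of the step stands a reaction energy of 17.8 kcal/mol in free energy (low modes after Grimme, 1 atm) between the separate, relaxed molecules of the two sides at M06-2X/def2-TZVP//B3LYP-D3(BJ)/def2-SVP in the gas phase. For the climb to the saddle point, on the geometries optimised at B3LYP-D3(BJ)/def2-SVP, the saddle point's and those of the minima on both sides, the barrier in free energy (low modes after Grimme, 1 atm) above the reactant at its lowest located minimum in the gas phase comes to 47.2 kcal/mol at B3LYP-D3(BJ)/def2-SVP, 44.4 kcal/mol at B3LYP-D3(BJ)/6-31G(d), 46.2 kcal/mol at M06-2X/6-31G(d), 50.4 kcal/mol at PBE0-D3(BJ)/def2-TZVP and 44.4 kcal/mol at M06-2X/def2-TZVP. The blind forecast of 40.0 kcal/mol for the barrier in free energy (low modes after Grimme, 1 atm) above the reactant at its lowest located minimum at M06-2X/def2-TZVP//B3LYP-D3(BJ)/def2-SVP in the gas phase came out 4.4 kcal/mol too low.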